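The reaction as drawn is `O=[C:4]=[C:7](F)F.CC(=O)[C:6]#[C:2]C(F)(F)F>>CC(=O)[C:6]1=[C:2](C(F)(F)F)[C:4](=O)[C:7]1(F)F`. On one side, C7 carries two fluorine atoms and is joined by a double bond to C4, the carbon that carries the oxygen. On the other side, C6 bears an acetyl group, C2 bears a trifluoromethyl group, and a triple bond joins these two carbons.

Two bonds form, C7-C6 and C4-C2. C7-C4 drops to a single bond. C2-C6 is triple on the left and double on the right. The product holds a four-membered ring. The step drawn here, read from left to right, is a [2+2] cycloaddition of a ketene with an alkyne to a cyclobutenone.

How high is the barrier of this step, and how many numbers can bear that name? Here the level is ωB97M-V/def2-TZVP//B3LYP-D3(BJ)/def2-SVP in the gas phase, energies are told in electronic energy and a barrier is measured from the separated molecules, save where something else is named. The saddle point of the step has a 10.9 kcal/mol barrier in electronic energy above the separated molecules at ωB97M-V/def2-TZVP//B3LYP-D3(BJ)/def2-SVP in the gas phase.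

What happens once zero-point energy enters? With it, the saddle point has an 11.2 kcal/mol barrier in electronic energy with zero-point energy above the separated molecules at ωB97M-V/def2-TZVP//B3LYP-D3(BJ)/def2-SVP in the gas phase. At B3LYP-D3(BJ)/def2-SVP in the gas phase, electronic energy with zero-point energy in place of electronic energy moves the barrier, counted from the separated molecules, by 0.3 kcal/mol: the two values count as about the same.

What about enthalpy? The enthalpy of activation is the difference in enthalpy between the transition state and the starting molecules. For this step the calculation finds a 10.9 kcal/mol barrier in enthalpy above the separated molecules at ωB97M-V/def2-TZVP//B3LYP-D3(BJ)/def2-SVP in the gas phase.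

Where does free energy place the saddle point? The harmonic treatment gives a 23.8 kcal/mol barrier in free energy (harmonic, 1 atm) above the separated molecules at ωB97M-V/def2-TZVP//B3LYP-D3(BJ)/def2-SVP in the gas phase. At B3LYP-D3(BJ)/def2-SVP in the gas phase, free energy (harmonic, 1 atm) in place of electronic energy raises the barrier, counted from the separated molecules, by 12.9 kcal/mol.

And the low modes? Treated after Grimme, they give a 24.7 kcal/mol barrier in free energy (low modes after Grimme, 1 atm) above the separated molecules at ωB97M-V/def2-TZVP//B3LYP-D3(BJ)/def2-SVP in the gas phase.

And the standard state? The other standard state gives a 22.8 kcal/mol barrier in free energy (low modes after Grimme, 1 M) above the separated molecules at ωB97M-V/def2-TZVP//B3LYP-D3(BJ)/def2-SVP in the gas phase.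

Where else can the count start? The same saddle point has a 13.5 kcal/mol barrier in electronic energy above the complex of the two partners at ωB97M-V/def2-TZVP//B3LYP-D3(BJ)/def2-SVP in the gas phase. Counted from the complex of the two partners the barrier in electronic energy at B3LYP-D3(BJ)/def2-SVP in the gas phase is 5.0 kcal/mol higher than counted from the separated molecules. One caution: in a basis of this size each partner borrows the other's basis functions once the two are close, which lowers the complex and the transition state by a few kcal/mol against the separated molecules (basis-set superposition). With low modes after Grimme, the count from the complex gives a 15.2 kcal/mol barrier in free energy (low modes after Grimme, 1 atm) above the complex of the two partners at ωB97M-V/def2-TZVP//B3LYP-D3(BJ)/def2-SVP in the gas phase.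

Where does the step lead? The step has a reaction energy of -68.4 kcal/mol in electronic energy between the minima at the two ends of the path at B3LYP-D3(BJ)/def2-SVP in the gas phase. The same step has a reaction energy of -69.9 kcal/mol in electronic energy between the minima at the two ends of the path at ωB97M-V/def2-TZVP//B3LYP-D3(BJ)/def2-SVP in the gas phase.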